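`[BH3-:9][NH3+:7].COc1cccc([C:2](C(F)F)=[O:8])c1`

Take four bonds and write them on the board: H7-O8 and H9-C2 form, H7-N7 and B9-H9 break. You start from `[BH3-:9][NH3+:7]`, where H7 is bonded to N7 and H9 to B9, and from a ketone, where C2 carries a double bond to O8; in the same step C2-O8 drops to a single bond. Which ketone? You have two of them, `COc1cccc([C:2](=[O:8])C(F)F)c1` and `COc1ccccc1[C:2](=[O:8])C(F)F`, and they differ in one thing. C2 bears a difluoromethyl group and a phenyl ring with a methoxy group on it. The 3-methoxyphenyl member has the methoxy group on the ring carbon one removed from the ring carbon bonded to C2; the 2-methoxyphenyl member has it on the ring carbon directly next to that one. The ring is attached to C2, an atom that gains a bond in this step, and the methoxy group stands on that ring, apart from the reacting atoms.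

What does moving it do to the barrier? And what does it do to the four bonds at the transition state? Take the energy question to begin with. What follows is electronic energy at ωB97M-V/def2-TZVP on geometries from B3LYP-D3(BJ)/def2-SVP in the gas phase wherever nothing else is named, with each barrier counted from the separated molecules. In the calculation, going from the 3-methoxyphenyl member to the 2-methoxyphenyl member lowers the barrier in electronic energy above the separated molecules at ωB97M-V/def2-TZVP//B3LYP-D3(BJ)/def2-SVP in the gas phase by 2.9 kcal/mol, from 3.8 kcal/mol to 0.9 kcal/mol.

Now to the transition states. The bond orders are of Wiberg's kind, in the IAO basis, at B3LYP-D3(BJ)/def2-SVP. The group on C2 is what you changed. Start with H9-C2, at that very carbon: how does it stand against H7-N7, the bond that gives up H7? At the transition state of the 3-methoxyphenyl member, H7-N7 is less advanced than H9-C2, and at the transition state of the 2-methoxyphenyl member, H9-C2 is further along than H7-N7.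

What about B9-H9, the bond that delivers H9 to C2? Against H7-N7, at the transition state of the 3-methoxyphenyl member, H7-N7 is less advanced than B9-H9, and B9-H9 is further along than H7-N7 at the transition state of the 2-methoxyphenyl member. And against H7-O8, the new bond that receives H7? B9-H9 is further along than H7-O8 at the transition state of the 3-methoxyphenyl member, and B9-H9 is further along than H7-O8 at the transition state of the 2-methoxyphenyl member.

That leaves the two bonds at H7, one forming and one breaking. How do they compare? At the transition state of the 3-methoxyphenyl member, H7-O8 and H7-N7 are about equally far along, and H7-O8 and H7-N7 are about equally far along at the transition state of the 2-methoxyphenyl member.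

Where on the path does the saddle point lie? The transition state is early in both members. Now lay the two transition states next to each other, and the two members are about the same in the mean share of their change in bond order that the four forming and breaking bonds have made, the share of its change in bond order that H7-O8 has made, the share of its change in bond order that H9-C2 has made, the share of its change in bond order that H7-N7 has made, the share of its change in bond order that B9-H9 has made and the synchronicity, all at the transition state.

Where does the step end? For the finished step, the reaction energy in electronic energy between the separate, relaxed molecules of the two sides at ωB97M-V/def2-TZVP//B3LYP-D3(BJ)/def2-SVP in the gas phase for the 3-methoxyphenyl member, -25.1 kcal/mol, is higher than that for the 2-methoxyphenyl member, -27.5 kcal/mol.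

Finally, what of the barriers at the level that gave the geometries? The barrier in electronic energy above the separated molecules at B3LYP-D3(BJ)/def2-SVP in the gas phase for the 3-methoxyphenyl member, -2.2 kcal/mol, is higher than that for the 2-methoxyphenyl member, -4.8 kcal/mol.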